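`O=c1o[cH:4][cH:7][cH:3][c:5]1Cl.[CH:9]#[CH:1]>>O=C1O[C@@H:4]2[CH:7]=[CH:3][C@@:5]1(Cl)[CH:9]=[CH:1]2`

`O=c1o[cH:4][cH:7][cH:3][c:5]1Cl.c1ccc([C:1]#[CH:9])nc1>>O=C1O[C@H:4]2[CH:7]=[CH:3][C@:5]1(Cl)[CH:9]=[C:1]2c1ccccn1`

As drawn, from left to right, either reaction is a Diels-Alder reaction of a 2-pyrone with an alkyne.

What stays the same in the hydrogen member and the 2-pyridyl member: the pyrone. It is a six-membered lactone ring. The ring oxygen is bonded to the carbonyl carbon and to C4; from C4 the ring runs through C7 and C3 to C5, which carries the chlorine and is bonded to the carbonyl carbon. C4, C7, C3 and C5 make up the diene. The alkyne carbons are C9 and C1.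

Two bonds form, the same two in both members: C5-C9 and C4-C1. No bond breaks as drawn. C3-C7 rises to a double bond, C5-C3 and C7-C4 drop to single bonds, and C9-C1, triple in the alkyne, is a double bond in the product.

The one group that is changed sits on C1. In the hydrogen member C1 carries a hydrogen, and the alkyne is acetylene. In the 2-pyridyl member C1 carries a pyridine ring, attached through the ring carbon next to the nitrogen. C9 carries a hydrogen in both. The group therefore stands directly on a reacting atom, the alkyne end that bonds to C4.

Each product is a bicyclic lactone with bridgeheads C4 and C5, joined by the lactone unit, by C3-C7 and by C9-C1. The chlorine stays on C5, and in the 2-pyridyl member's product the pyridine ring stays on C1.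

At 1.0 kcal/mol or less a gap counts as too close to call; the two barriers have the same kind of zero: the separated molecules; the geometries come from B3LYP-D3(BJ)/def2-SVP for both levels; all barriers here are electronic energies in the gas phase.

At M06-2X/def2-TZVP, the hydrogen member has a barrier of 21.9 kcal/mol and the 2-pyridyl member one of 19.4 kcal/mol; between the two lies a gap of 2.5 kcal/mol, the 2-pyridyl member being the lower.

The hydrogen member comes to a barrier of 21.9 kcal/mol at ωB97M-V/def2-TZVP, the 2-pyridyl member to one of 18.7 kcal/mol; between the two lies a gap of 3.2 kcal/mol, the 2-pyridyl member being the lower.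

Between M06-2X/def2-TZVP and ωB97M-V/def2-TZVP the two barriers move by 0.0 kcal/mol (the hydrogen member) and -0.7 kcal/mol (the 2-pyridyl member); the gap between the two, counted as the 2-pyridyl member's barrier less the hydrogen member's, changes from -2.5 kcal/mol to -3.2 kcal/mol, by 0.7 kcal/mol.

Among 533 counted pairs that 315 reactions of the class form, barriers move by 0.5 kcal/mol in the median, gaps by 0.3 kcal/mol, each taken without its sign; in eight of ten pairs the gap moves by 0.6 kcal/mol at most; of the 319 pairs whose gap is called at M06-2X/def2-TZVP, the order at ωB97M-V/def2-TZVP is the same in 273, the reverse in none and too close to call in 46; this pair is one of those counted.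

Should a further pair of this class come up, take the gap at M06-2X/def2-TZVP as the estimate of the gap at ωB97M-V/def2-TZVP, usually to within 0.6 kcal/mol; against a gap's 0.3 kcal/mol, a barrier's own median move is 0.5 kcal/mol: more, but not twice as much; none of these numbers says how accurate either level is.

With 0.7 kcal/mol, the move of this pair's gap lies beyond the allowance of 0.6 kcal/mol; the pair's order holds: the 2-pyridyl member has the lower barrier at M06-2X/def2-TZVP and at ωB97M-V/def2-TZVP.

How often such an estimate holds was counted on some computed cases of the class; for further cases it may hold less often.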